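Notes to self on this step, so I can rebuild it later: `COC(=O)[C:3]#[N+:8][N-:2]C.CC(=O)OC[C:4]#[C:1]C>>COC(=O)[c:3]1[n:8][n:2](C)[c:1](C)[c:4]1COC(C)=O`.

The forecaster reasoned that closing this ring would release a large amount of energy and that this release would make the transition state early. The step drawn here, read from left to right, is a 1,3-dipolar cycloaddition of a nitrile imine to an alkyne. Partner A is `C[N-:2][N+:8]#[C:3]C(=O)OC`, which bears N2, C3 and N8, and partner B is `C[C:1]#[C:4]COC(C)=O`, which bears C1 and C4.

Now what the drawing gives, with no calculation involved. In partner A, C3 carries the ester group and is triple-bonded to N8. N8 bears a formal positive charge and N2 a formal negative charge, and N2 also carries a methyl group. In partner B, the triple bond runs between C4 and C1. C1 carries a methyl group and C4 the acetoxymethyl group. The product ring runs C3, N8, N2, C1, C4, so it has five members. Two bonds form: C3-C4 and N2-C1.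

Back to the forecaster, on the lengths of those two bonds. It reasoned that the ester would pull electron density away from C3 and make that carbon the electrophilic end of the dipole. The methyl group on C1 should push density into the triple bond and leave C4 as the more nucleophilic alkyne carbon. The methyl group and the negative charge on N2 should keep that end nucleophilic but slow to engage. The forecaster concluded that the contact between C3 and C4 would dominate and that C3-C4 would be noticeably shorter than N2-C1 at the transition state. Both distances should stay long because the large energy release would pull the transition state toward the reactants.

The barrier came from two opposing considerations. The forecaster argued that partner A would be a reactive dipole and that its ester would narrow the orbital gap toward partner B. It reasoned that substituents on both alkyne carbons and on the dipole terminus would add cost compared with a terminal alkyne. It guessed one figure for the barrier above the separated molecules and one length for each new bond.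

Now the calculation, geometry of the saddle point first. The optimised structure has C3-C4 measuring 2.34 Å at the transition state. The forecast of 2.25 Å for C3-C4 was 0.09 Å too short, which counts as a hit. On the nitrogen side, the same structure has N2-C1 measuring 2.47 Å. The forecast of 2.45 Å for N2-C1 was 0.02 Å too short, which counts as a hit. For scale, the finished ring has C3-C4 measuring 1.42 Å at the product end of the path and N2-C1 measuring 1.37 Å.

A note on terms before going on: by bond order is meant the Wiberg bond order in the IAO basis, by charge the IAO charge, at B3LYP-D3(BJ)/def2-SVP. The two new bonds show a C3-C4 bond order of 0.21 at the transition state and an N2-C1 bond order of 0.16. C3-C4 has covered 16% of the way to its product bond order, and N2-C1 has covered 13% of the way to its product bond order. On average the two forming bonds stand at 15% of their change in bond order. The blind forecast that the transition state would be early holds: this is an early transition state. At the transition state, C3-C4 and N2-C1 are about equally far along. The bonds of the dipole and the alkyne stand at an N8-N2 bond order of 1.54 at the transition state, a C3-N8 bond order of 1.98 and a C4-C1 bond order of 2.57.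

Next the atoms that do the bonding, each reactant value beside its transition-state value. The carbon end of the dipole has a charge of -0.08 e on C3 at the reactant end of the path beside a charge of -0.04 e on C3 at the transition state. Its nitrogen end has a charge of -0.22 e on N2 at the reactant end of the path beside a charge of -0.18 e on N2 at the transition state. On the alkyne, the calculation has a charge of -0.09 e on C4 at the reactant end of the path beside a charge of -0.09 e on C4 at the transition state. The other alkyne carbon has a charge of -0.03 e on C1 at the reactant end of the path beside a charge of -0.01 e on C1 at the transition state. Across the two molecules, the split is a net charge of 0.01 e on partner A at the transition state and a net charge of -0.01 e on partner B at the transition state. The path has a single stage.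

Energies come at the end of these notes. What follows is electronic energy at ωB97M-V/def2-TZVP on geometries from B3LYP-D3(BJ)/def2-SVP in the gas phase wherever nothing else is named, with each barrier counted from the separated molecules. Overall, the step has a reaction energy in electronic energy between the separate, relaxed molecules of the two sides at ωB97M-V/def2-TZVP//B3LYP-D3(BJ)/def2-SVP in the gas phase that comes to -118.3 kcal/mol. For the climb to the saddle point, the calculation gives a 7.5 kcal/mol barrier in electronic energy above the separated molecules at ωB97M-V/def2-TZVP//B3LYP-D3(BJ)/def2-SVP in the gas phase. The blind forecast of 13.0 kcal/mol for the barrier in electronic energy above the separated molecules at ωB97M-V/def2-TZVP//B3LYP-D3(BJ)/def2-SVP in the gas phase was 5.5 kcal/mol too high.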